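On seeing `CC(=O)Oc1ccc([C:9]#[N+:2][S-:8])cc1.C[CH:7]=[CH2:4]>>CC(=O)Oc1ccc([C:9]2=[N:2][S:8][C@@H:7](C)[CH2:4]2)cc1`, the forecaster thought of a dipole of high energy, one that should add to the alkene with ease. As drawn, from left to right, this step is a 1,3-dipolar cycloaddition of a nitrile sulfide to an alkene. Partner A is `CC(=O)Oc1ccc([C:9]#[N+:2][S-:8])cc1`, which bears N2, S8 and C9, and partner B is `[CH2:4]=[CH:7]C`, which bears C4 and C7. C9-C4 and S8-C7 are the two new bonds. The product carries a five-membered ring, with the aryl group on C9 and the methyl group on C7.

How high should the barrier be? The forecaster reasoned that a dipole of this kind should react readily and exothermically. It reasoned that the climb from the weakly bound complex should be an easy one.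

Where should the transition state lie on the path? The forecaster concluded that so easy a reaction should place it early, with both new bonds still long.

How long should those bonds be? The forecaster reasoned that the large, soft sulfur end would form its bond at a long distance. The large covalent radius of sulfur should leave S8-C7 the longer of the two at the transition state.

Now the calculation, beginning with the geometry of the saddle point. The optimised structure has C9-C4 measuring 2.25 Å at the transition state. The forecast of 2.25 Å for C9-C4 came out exactly right, which counts as a hit. For the sulfur end, the calculation has S8-C7 measuring 2.81 Å. The forecast of 2.60 Å for S8-C7 came out 0.21 Å too short. The finished ring has C9-C4 measuring 1.52 Å at the product end of the path and S8-C7 measuring 1.86 Å.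

How far have the bonds come at the saddle point? Charges are IAO charges and bond orders are Wiberg bond orders in the IAO basis, at B3LYP-D3(BJ)/def2-SVP. The forming bonds stand at C9-C4 with a bond order of 0.28 at the transition state and S8-C7 with a bond order of 0.23. The bonds already present in the partners stand at C9-N2 with a bond order of 2.12 and C4-C7 with a bond order of 1.66. C9-C4 has covered 29% of the way to its product bond order, and S8-C7 has covered 24% of the way to its product bond order. Along the path the bonds change in one stage. On average the two forming bonds stand at 26% of their change in bond order at the transition state. As to the place of the saddle point on the path, the blind forecast that the transition state would be early holds: the saddle point is early.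

What happens to the charge at the sulfur end? It goes from -0.10 e on S8 at the reactant end of the path to 0.01 e on S8 at the transition state. Between the partners, the calculation finds a net charge of -0.01 e on partner A at the transition state and a net charge of 0.01 e on partner B at the transition state.

Which frontier orbitals face each other across the smallest gap? What follows is electronic energy at ωB97M-V/def2-TZVP on geometries from B3LYP-D3(BJ)/def2-SVP in the gas phase wherever nothing else is named, with each barrier counted from the complex of the two partners. The computed levels include the HOMO of partner B at -7.0 eV at B3LYP-D3(BJ)/def2-SVP and the LUMO of partner A at -2.0 eV at B3LYP-D3(BJ)/def2-SVP. The opposite pairing has the HOMO of partner A at -5.7 eV at B3LYP-D3(BJ)/def2-SVP and the LUMO of partner B at 0.4 eV at B3LYP-D3(BJ)/def2-SVP. The gap from the HOMO of partner B to the LUMO of partner A at B3LYP-D3(BJ)/def2-SVP, 5.0 eV, is smaller than the gap from the HOMO of partner A to the LUMO of partner B at B3LYP-D3(BJ)/def2-SVP, 6.1 eV.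

What does reaching the saddle point cost each partner? The electronic distortion energy of partner B at B3LYP-D3(BJ)/def2-SVP in the gas phase, 4.7 kcal/mol, is smaller than that of partner A, 14.4 kcal/mol. Against that cost stands an electronic interaction energy of -14.1 kcal/mol between the two distorted partners at the transition state at B3LYP-D3(BJ)/def2-SVP in the gas phase.

Where does the whole step end? The path arrives at a reaction energy in electronic energy between the minima at the two ends of the path at ωB97M-V/def2-TZVP//B3LYP-D3(BJ)/def2-SVP in the gas phase that comes to -47.8 kcal/mol.

How high is the barrier on the way there? With the saddle point and the minima on both sides kept as optimised at B3LYP-D3(BJ)/def2-SVP, the barrier in electronic energy above the complex of the two partners in the gas phase comes to 11.4 kcal/mol at B3LYP-D3(BJ)/def2-SVP, 12.4 kcal/mol at B3LYP-D3(BJ)/def2-TZVP, 15.1 kcal/mol at M06-2X/def2-TZVP, 10.4 kcal/mol at PBE0-D3(BJ)/def2-SVP and 14.5 kcal/mol at ωB97M-V/def2-TZVP. The blind forecast of 12.5 kcal/mol for the barrier in electronic energy above the complex of the two partners at ωB97M-V/def2-TZVP//B3LYP-D3(BJ)/def2-SVP in the gas phase came out 2.0 kcal/mol too low, which counts as a hit.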